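Read `CO[C:2]1=[C:7](Cl)[CH2:1][C:8](=O)[O:5][CH2:9]1>>CO[C:2]([C:7](Cl)=[CH2:1])=[CH2:9].O=[C:8]=[O:5]` from the groups outward: a methoxy group sits on C2 and a chlorine on C7, and these two carbons share the ring's only carbon-carbon double bond. Beside C7 lies C1, a methylene group, and beside C2 lies C9, a second methylene group. C1 is joined to C8, the carbonyl carbon of an ester, and C9 is joined to O5, the ester's ring oxygen. The starting molecule is a cyclic ester with six atoms in its ring, five carbons and one oxygen. Two ring bonds break in this step, C1-C8 and C9-O5, and the ring comes apart into two molecules. C8 leaves with O5 and its carbonyl oxygen as carbon dioxide, in which O5-C8 rises to a double bond. The other fragment is an open chain of four carbons, C1, C7, C2 and C9, in which C1-C7 and C2-C9 each rise to a double bond and C7-C2 drops to a single bond. C1 and C9 are now the methylene ends of this diene.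

We have computed 45 reactions of this reaction's class ourselves and counted them into a card (the numbers of one class's reactions, counted together); as drawn, each of them is a retro-hetero-Diels-Alder loss of carbon dioxide from a 3,6-dihydro-2-pyranone to a diene; all of them start from a 3,6-dihydro-2-pyranone with groups at positions 4 and 5, neither of them an aryl or hetaryl group; each holds 9 to 12 non-hydrogen atoms in all. Measured from the minimum at the reactant end of the path, every barrier here is an electronic energy at ωB97M-V/def2-TZVP//B3LYP-D3(BJ)/def2-SVP in the gas phase. Half of the card's barriers lie under 45.3 kcal/mol, half over it; the middle eight tenths reach from 36.4 kcal/mol to 50.5 kcal/mol. On its own members, one left out at a time, the card's estimate errs by 3.3 kcal/mol on the mean and stays within two kcal/mol for 58% of them. For this reaction, left out of the count, the card says 45.3 kcal/mol. This reaction's barrier from the calculation itself is 45.8 kcal/mol. Held against the range that eight in ten of the card's barriers fill, this barrier lies inside it. By 0.5 kcal/mol the estimate is too low: a miss smaller than the card's mean error, 3.3 kcal/mol. At the saddle point, the card has C1-C8 between 1.69 Å and 1.80 Å in eight of ten reactions and estimates 1.75 Å; calculated: 1.72 Å; the card has C9-O5 between 2.14 Å and 2.22 Å in eight of ten reactions and estimates 2.19 Å; calculated: 2.18 Å.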